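Start at the reactant end of the path, where there are two separate molecules and every bond is as drawn: `CC[C:8]#[N+:1][CH2-:6].CO[C:9]#[C:3]C>>CC[C:8]1=[N:1][CH2:6][C:9](OC)=[C:3]1C`. One molecule, `[CH2-:6][N+:1]#[C:8]CC`, has three atoms to watch: C8, N1 and C6. C8 carries the ethyl group and is triply bonded to N1. N1 has the formal positive charge, and C6 is a methylene end with the formal negative charge, singly bonded to N1. The other molecule, `C[C:3]#[C:9]OC`, has C3 and C9 joined by a triple bond. C3 carries a methyl group and C9 a methoxy group, so the two ends of that triple bond are different.

The step drawn here, read from left to right, is a 1,3-dipolar cycloaddition of a nitrile ylide to an alkyne.

On the right stands `CC[C:8]1=[N:1][CH2:6][C:9](OC)=[C:3]1C`, which has a five-membered ring with one nitrogen in it. Reading across the arrow, two bonds form, C8-C3 and C6-C9. The carbon with the ethyl group meets the carbon with the methyl group, and the methylene end meets the carbon with the methoxy group. As drawn, C3 and C9 are joined by a double bond on the right, and so are C8 and N1, and the formal charges are gone. Anyone planning this step wants plain answers: where the atoms stand, where the top of the climb lies, and how high it is.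

Unless the sentence names something else, read every energy as electronic energy at B3LYP-D3(BJ)/def2-SVP in the gas phase and every barrier as measured from the complex of the two partners. Likewise, bond orders are Wiberg bond orders in the IAO basis.

Near the start of the stretch, how far apart are C8 and C3, and C6 and C9, and where does the energy stand? In the calculation, the point at 3% of the stretch of the path in which the bonds change has an electronic energy at B3LYP-D3(BJ)/def2-SVP in the gas phase of 10.2 kcal/mol above the complex of the two partners, with 2.76 Å for C8-C3 (bond order 0.06), 2.71 Å for C6-C9 (0.06).

Where does the transition state lie along the way? 23% of the stretch of the path in which the bonds change lies before the transition state. And how far have the two new bonds come there? At the transition state the two forming bonds stand, on average, at 17% of their change in bond order; under 40% counts as early and over 60% as late, so it is early; the per cent of the stretch measures something else, the place on the way. How high is the climb? The calculation finds a 12.8 kcal/mol barrier in electronic energy above the complex of the two partners at B3LYP-D3(BJ)/def2-SVP in the gas phase, set beside a 13.5 kcal/mol barrier in electronic energy above the complex of the two partners at ωB97M-V/def2-TZVP//B3LYP-D3(BJ)/def2-SVP in the gas phase. The path has a single stage.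

Further along, how far apart are C8 and C3, and C6 and C9? The point at 74% of the stretch of the path in which the bonds change has an electronic energy at B3LYP-D3(BJ)/def2-SVP in the gas phase of 36.0 kcal/mol below the complex of the two partners, with 2.06 Å for C8-C3 (bond order 0.77), 1.61 Å for C6-C9 (0.92). The point at 74% of that stretch is not the path's end: its energy stands 58.6 kcal/mol above the minimum at the product end of the path. The step has a -94.6 kcal/mol reaction energy in electronic energy between the minima at the two ends of the path at B3LYP-D3(BJ)/def2-SVP in the gas phase.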